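The reactant end of the path holds two molecules, `C/N=[N+](\C)[N-]C(C)=O` and `C=C(C)OC`. Drawn with labels on the reacting atoms, the step is `CC(=O)[N-:6]/[N+:2](C)=[N:5]/C.CO[C:9](C)=[CH2:4]>>CO[C@:9]1(C)[N:5](C)[N:2](C)[N:6](C(C)=O)[CH2:4]1`. The step drawn here, read from left to right, is a 1,3-dipolar cycloaddition of an azimine to an alkene. Throughout, bond orders are Wiberg bond orders in the IAO basis.

The azimine holds a chain of three nitrogen atoms. N6, at one end of the chain, bears the acetyl group and a formal negative charge; N2, in the middle, bears a methyl group and a formal positive charge; N5, at the other end, bears a methyl group and is double-bonded to N2. The alkene has C9, which bears a methoxy group and a methyl group, and C4, its methylene end. Comparing the two sides of the drawing, N5 binds to C9 and N6 binds to C4, so two bonds form, N5-C9 and N6-C4. In the same step N5-N2 drops to a single bond, C9-C4 drops to a single bond, and the formal charges on N6 and N2 are gone. The drawn product, `CO[C@@:9]1(C)[CH2:4][N:6](C(C)=O)[N:2](C)[N:5]1C`, contains a five-membered ring of three nitrogen atoms and two carbon atoms. C9 keeps the methoxy group and the methyl group there, and N6 keeps the acetyl group. The calculated transition state has the endo shape. Endo and exo go by the alkene's methyl group here, and not by its ether group. The path runs in one stage.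

Energies now enter the account. Energies are given in electronic energy at B3LYP-D3(BJ)/def2-SVP in the gas phase, unless something else is named, and a barrier is counted from the complex of the two partners. The atoms to look at are N5 with C9 and N6 with C4. 3% into the stretch of the path in which the bonds change, the electronic energy at B3LYP-D3(BJ)/def2-SVP in the gas phase stands at 9.4 kcal/mol above the complex of the two partners; N5-C9 is 2.68 Å long (bond order 0.05), N6-C4 is 2.58 Å long (0.06).

Where does the transition state lie? The transition state comes at 50% of the stretch of the path in which the bonds change. How far have the bond changes come there? Judged by how far the bond changes have come, the transition state is early. How high is the barrier? The calculation finds a barrier in electronic energy above the complex of the two partners at B3LYP-D3(BJ)/def2-SVP in the gas phase that comes to 19.5 kcal/mol. Beside it stands a barrier in electronic energy above the complex of the two partners at ωB97M-V/def2-TZVP//B3LYP-D3(BJ)/def2-SVP in the gas phase that comes to 25.9 kcal/mol.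

Then the same four atoms, N5, C9, N6 and C4, are the ones to look at again. 98% into the stretch of the path in which the bonds change, the electronic energy at B3LYP-D3(BJ)/def2-SVP in the gas phase stands at 16.4 kcal/mol below the complex of the two partners; N5-C9 is 1.58 Å long (bond order 0.90), N6-C4 is 1.53 Å long (0.94). The point at 98% of that stretch is not the path's end: its energy stands 9.5 kcal/mol above the minimum at the product end of the path. The step has a -25.9 kcal/mol reaction energy in electronic energy between the minima at the two ends of the path at B3LYP-D3(BJ)/def2-SVP in the gas phase.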